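The first thought on seeing these structures is of a bridge that leaves whole: `COC(=O)[C:9]1=[CH:1][C@H:5]2[C@@](C)([N+](=O)[O-])C[C@@H:4]1[O:8][C:6]2=O>>COC(=O)[C:9]1=[CH:4]C[C@](C)([N+](=O)[O-])[CH:5]=[CH:1]1.O=[C:6]=[O:8]`. As drawn, from left to right, this step is a retro-Diels-Alder loss of carbon dioxide from the bicyclic adduct of a 2-pyrone and an alkene.

The drawn reactant holds a six-membered carbon ring with an ester group, a methyl group and a nitro group on it. The ester stands on C9, and the methyl and nitro groups share the quaternary carbon next to C5. A bridge of C6 and O8 spans C5 and C4. Nothing is added to the reactant, and the only fragment that leaves is carbon dioxide. Two bonds break, C5-C6 and C4-O8. C1-C9 drops to a single bond, while C5-C1 and C9-C4 rise to a double bond, and O8-C6 rises to a double bond in the departing carbon dioxide. The product ring keeps the ester on C9 and the methyl and nitro groups on their carbon.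

The forecaster reasoned that the gain of a conjugated diene and of a very stable linear molecule should drive the step. It thought that two sigma bonds would have to be largely broken before the new pi bonds could compensate. From that balance it judged the height of the barrier. For the geometry, the forecaster argued that the polar C4-O8 bond should stretch the further of the two. It reasoned that O8 could carry developing negative charge, stabilised by the carbonyl of the departing fragment. It mistakenly expected the ester on C9 to take up developing positive character from the allylic C4 through the allyl system, but the ester is an electron acceptor on the middle carbon of that system, and such charge would spread to C1 instead. The forecaster concluded that both bonds would be broken to a like extent, and that the transition state would sit centrally between reactant and products.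

Turning to energies, unless something else is named, an energy here is an electronic energy at ωB97M-V/def2-TZVP on geometries from B3LYP-D3(BJ)/def2-SVP in the gas phase, and a barrier is counted from the minimum at the reactant end of the path. For the whole step the calculation gives a -5.7 kcal/mol reaction energy in electronic energy between the minima at the two ends of the path at ωB97M-V/def2-TZVP//B3LYP-D3(BJ)/def2-SVP in the gas phase. The climb comes to a barrier of 37.4 kcal/mol in electronic energy above the minimum at the reactant end of the path at ωB97M-V/def2-TZVP//B3LYP-D3(BJ)/def2-SVP in the gas phase. The blind forecast of 30.0 kcal/mol for the barrier in electronic energy above the minimum at the reactant end of the path at ωB97M-V/def2-TZVP//B3LYP-D3(BJ)/def2-SVP in the gas phase came out 7.4 kcal/mol too low.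

The saddle point has a single imaginary frequency of 514i cm-1. Of the stretching of the two breaking bonds in the imaginary mode, C5-C6 makes up 62%. Along the carbon-carbon bond that breaks, the path starts at a C5-C6 distance of 1.54 Å at the reactant end of the path and reaches a C5-C6 distance of 1.83 Å at the transition state. The forecast of 2.10 Å for C5-C6 came out 0.27 Å too long. The carbon-oxygen bond that breaks starts at a C4-O8 distance of 1.45 Å at the reactant end of the path and reaches a C4-O8 distance of 2.16 Å at the transition state. The forecast of 2.25 Å for C4-O8 came out 0.09 Å too long, which counts as a hit.

How far have the bonds come at the saddle point? The charges are IAO charges and the bond orders are of Wiberg's kind, in the IAO basis, at B3LYP-D3(BJ)/def2-SVP. The two breaking bonds show a bond order of 0.56 for C5-C6 at the transition state and a bond order of 0.28 for C4-O8. Within the ring, the calculation has a bond order of 1.28 for C5-C1, a bond order of 1.36 for C9-C4 and a bond order of 1.40 for C1-C9. The departing fragment shows a bond order of 1.52 for O8-C6. Bond by bond, C5-C6 has made 40% of its change in bond order, and C4-O8 has made 69% of its change in bond order. The breaking is thus less even than the forecaster's guess that both bonds would be broken to a like extent. On average the two breaking bonds stand at 55% of their change in bond order, with a synchronicity of 0.73 at the transition state. The path has a single stage, and along the path C4-O8 changes before C5-C6. The blind forecast that the transition state would be central holds: the transition state is central.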